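Faced with `C1CN(CCC1c1c(cc(OC)c(C(/[CH:1]=[CH:9]/c2c(Cl)cccc2Cl)=O)c1O)OC)C.[CH:6]1=[CH:3]C[CH:2]=[CH:5]1>>[C@H:1]1(C(c2c(c(C3CCN(CC3)C)c(OC)cc2OC)O)=O)[C@@H:9]([C@@H:3]2[CH:6]=[CH:5][C@H:2]1C2)c1c(cccc1Cl)Cl`, the forecaster's first thought was that the ketone would polarise the alkene and make C9 the electrophilic end. The drawing shows a Diels-Alder reaction. Read off the drawing, the substrate carries its ketone on C1 and the dichlorophenyl ring on C9, while C2 and C3 are the two ends of the diene unit of the cyclopentadiene. C9-C3 and C1-C2 form. C1-C9, C3-C6 and C5-C2 each drop to a single bond, and C6-C5 turns into a double bond.

The forecaster saw the structures, the changing bonds, the method and the questions, and no number. It reasoned that the phenolic hydroxyl group could bind to the carbonyl oxygen and help the reaction somewhat. The forecaster expected the dimethoxyaryl ring to donate into the carbonyl, and it thought that the ortho substituents might twist this ring away from the carbonyl plane. The forecaster concluded that the enone would be only moderately activated. The forecaster judged that the aryl group on C9 would be the main penalty. Its two ortho chlorines should force that ring out of the alkene plane, and they should obstruct the approach at C9. The forecaster reasoned that a disubstituted alkene would react more slowly than a terminal one. It expected the stabilising contact between the two partners to be lost at the transition state. The forecaster inferred a barrier above that of a simple vinyl ketone, and it thought the very reactive diene would temper that. The forecaster pictured an uneven transition state. It reasoned that polarisation would favour bond formation at C9, so C9-C3 should be the shorter forming bond and C1-C2 the longer one. It thought the obstruction at C9 would narrow the gap between them, but it expected no reversal.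

The energies and structures stem from OrbMol v2, which is a neural network potential. The potential aims to copy ωB97M-V/def2-TZVPD. A small network taught on related steps at the potential's target DFT level corrected both geometries and energies. Energies are gas-phase electronic energy, measured from the complex of both partners. The step as drawn has a reaction energy of -19.4 kcal/mol, between the two end minima. The climb to the transition state comes to a barrier of 23.8 kcal/mol. The blind guess of 20.0 kcal/mol for the barrier ended up 3.8 kcal/mol too low. The start is one located arrangement of the partners, in one conformer, which need not be the lowest.

GFN2-xTB supplied charges and Wiberg bond orders. At the transition state the alkene unit shows a bond order of 1.42 for C1-C9 in the transition state. Within the diene unit the same structure has a bond order of 1.45 for C3-C6, a bond order of 1.40 for C6-C5 and a bond order of 1.48 for C5-C2. The forming bonds come in with a bond order of 0.33 for C9-C3 and a bond order of 0.30 for C1-C2. Between the partners, the substrate has taken up electron density at the saddle point, and the cyclopentadiene has given up electron density at the saddle point.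

In the product the new bonds measure a C9-C3 distance of 1.57 Å at the path's product end and a C1-C2 distance of 1.56 Å at the product end of the path. Now the distances at the saddle point. The computed structure has C9-C3 measuring 2.17 Å at the transition state. The guess of 2.10 Å for C9-C3 lay 0.07 Å too short. On the other forming bond, the calculation records a C1-C2 distance of 2.24 Å in the transition structure. The guess of 2.40 Å for C1-C2 proved 0.16 Å too long. The carbonyl group on the alkene lies away from the diene (exo), and the other approach is not told here.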